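Student: When these two molecules meet, which one gives electrons, and how high is the climb?

Tutor: Begin with the frontier orbitals, and with who is who: partner A is `CC(=O)/[C:4](C)=[S+:8]/[O-:5]`, which bears C4, O5 and S8, and partner B is `C[C:9]#[C:3]Br`, which bears C3 and C9. On one side stands the HOMO of partner A at -7.1 eV at B3LYP-D3(BJ)/def2-SVP, with the LUMO of partner A at -3.1 eV at B3LYP-D3(BJ)/def2-SVP. On the other stand the HOMO of partner B at -6.9 eV at B3LYP-D3(BJ)/def2-SVP and the LUMO of partner B at 0.3 eV at B3LYP-D3(BJ)/def2-SVP. Pairing each filled orbital with the empty one across from it, the gap from the HOMO of partner B to the LUMO of partner A at B3LYP-D3(BJ)/def2-SVP, 3.8 eV, is smaller than the gap from the HOMO of partner A to the LUMO of partner B at B3LYP-D3(BJ)/def2-SVP, 7.4 eV.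

Now look at the whole step as drawn: `CC(=O)/[C:4](C)=[S+:8]/[O-:5].C[C:9]#[C:3]Br>>CC(=O)[C@:4]1(C)[S:8][O:5][C:9](C)=[C:3]1Br`. As drawn, from left to right, this step is a 1,3-dipolar cycloaddition of a sulfine (a thiocarbonyl oxide) to an alkyne. This sulfine has two forms, and this step starts from the one with the larger group on carbon across from the oxygen; its barrier and reaction energy count from that form alone.

Read the left side atom by atom. C4 bears a methyl group and an acetyl group and is double-bonded to S8; S8 carries a formal positive charge and O5 a formal negative one. In partner B, C3-C9 is a triple bond, with bromine on C3 and a methyl group on C9. Two bonds form, C4-C3 and O5-C9, and S8 already links C4 to O5, so a five-membered ring closes. C4-S8 drops to a single bond, and C3-C9 stands as a double bond in the product.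

That leaves several open questions. How long are the two new bonds at the saddle point? How far has each come? The optimised structure has 2.25 Å for C4-C3 and 2.17 Å for O5-C9 at the transition state. Bond orders are Wiberg bond orders in the IAO basis and charges are IAO charges, at B3LYP-D3(BJ)/def2-SVP. The bond order of C4-C3 at the transition state, 0.32, and that of O5-C9, 0.28, are about the same. In terms of progress, on average the two forming bonds stand at 29% of their change in bond order at the transition state. The bonds drawn as multiple on the two sides appear in the saddle point as C4-S8 with a bond order of 1.28 and C3-C9 with a bond order of 2.39. Where does this point lie between the two ends? This is an early transition state, and the path runs in one stage.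

Now your first question: which partner gives electrons? Partner B has given up 0.03 e of charge at the transition state, and partner A has taken up 0.03 e of charge at the transition state.

Your second question needs energies. Unless something else is named, barriers are counted from the separated molecules and given in electronic energy, in the gas phase, at PBE0-D3(BJ)/def2-TZVP//B3LYP-D3(BJ)/def2-SVP. What does it cost to bend each partner into its shape at the saddle point? The electronic distortion energy of partner A at B3LYP-D3(BJ)/def2-SVP in the gas phase, 14.2 kcal/mol, and that of partner B, 14.3 kcal/mol, are about the same. Against that cost stands an electronic interaction energy of -14.4 kcal/mol between the two distorted partners at the transition state at B3LYP-D3(BJ)/def2-SVP in the gas phase. How high is the climb itself? The calculation puts it at a 21.2 kcal/mol barrier in electronic energy above the separated molecules at PBE0-D3(BJ)/def2-TZVP//B3LYP-D3(BJ)/def2-SVP in the gas phase. And where does the step end? It ends at a -57.8 kcal/mol reaction energy in electronic energy between the separate, relaxed molecules of the two sides at PBE0-D3(BJ)/def2-TZVP//B3LYP-D3(BJ)/def2-SVP in the gas phase.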